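In `FC(F)(F)/[CH:7]=[CH:4]/[CH:6]=[CH2:5].CCC(=O)/[CH:9]=[CH:2]\C>>CCC(=O)[C@@H:9]1[C@@H:7](C(F)(F)F)[CH:4]=[CH:6][CH2:5][C@@H:2]1C`, a trifluoromethyl group stands on C7, at one end of the chain that runs through C4 and C6 to C5, and C5 is a methylene end with no substituent. In the other reactant, a propanoyl group stands on C9 and a methyl group on C2, and these two groups are drawn cis across the double bond between those carbons. Two bonds form, C5-C2 and C7-C9, and a six-membered carbon ring closes in the product. C4-C7, C5-C6 and C2-C9 each drop to a single bond, while C6-C4 rises to a double bond. As drawn, from left to right, this step is a Diels-Alder reaction.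

The saddle point and the minima on both sides were optimised at B3LYP-D3(BJ)/def2-SVP in gas phase. At the saddle point the reacting atoms form a ring of six atoms; the shape is exo, and s-cis at the carbonyl group on C9. How high is the barrier on these structures, and what does each other level give for the same saddle point? How far does each number lie from the one at the level of the geometry?

Unless something else is named, an energy here is an electronic energy at B3LYP-D3(BJ)/def2-SVP in the gas phase and a barrier is counted from the separated molecules. The geometry's own level gives a 12.6 kcal/mol barrier at B3LYP-D3(BJ)/def2-SVP in the gas phase, in electronic energy, above the separated molecules. Single points on the same structures then give a 23.8 kcal/mol barrier at B3LYP/6-31G(d)//B3LYP-D3(BJ)/def2-SVP in the gas phase, in electronic energy, above the separated molecules. A change of basis set brings a 24.8 kcal/mol barrier at B3LYP/def2-SVP//B3LYP-D3(BJ)/def2-SVP in the gas phase, in electronic energy, above the separated molecules. Another functional with another basis set yields an 18.8 kcal/mol barrier at M06-2X/def2-TZVP//B3LYP-D3(BJ)/def2-SVP in the gas phase, in electronic energy, above the separated molecules. A third functional on that basis set gives a 15.4 kcal/mol barrier at PBE0-D3(BJ)/def2-TZVP//B3LYP-D3(BJ)/def2-SVP in the gas phase, in electronic energy, above the separated molecules.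

The two ends of the path have their own numbers on the same structures. The calculation arrives at a reaction energy of -45.4 kcal/mol at B3LYP-D3(BJ)/def2-SVP in the gas phase, in electronic energy, between the separate, relaxed molecules of the two sides. The next two single points come with a reaction energy of -33.6 kcal/mol at B3LYP/6-31G(d)//B3LYP-D3(BJ)/def2-SVP in the gas phase, in electronic energy, between the separate, relaxed molecules of the two sides and a reaction energy of -34.0 kcal/mol at B3LYP/def2-SVP//B3LYP-D3(BJ)/def2-SVP in the gas phase, in electronic energy, between the separate, relaxed molecules of the two sides. The remaining two levels give a reaction energy of -45.3 kcal/mol at M06-2X/def2-TZVP//B3LYP-D3(BJ)/def2-SVP in the gas phase, in electronic energy, between the separate, relaxed molecules of the two sides and a reaction energy of -47.9 kcal/mol at PBE0-D3(BJ)/def2-TZVP//B3LYP-D3(BJ)/def2-SVP in the gas phase, in electronic energy, between the separate, relaxed molecules of the two sides.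

What separates each barrier from the one at the level of the geometry? For the basis set that opened the single points, going from B3LYP-D3(BJ)/def2-SVP to B3LYP/6-31G(d)//B3LYP-D3(BJ)/def2-SVP, in electronic energy in the gas phase, raises the barrier, counted from the separated molecules, by 11.2 kcal/mol (this shift includes the effect of dropping the dispersion correction). The dispersion term has its own entry: at B3LYP-D3(BJ)/def2-SVP, in electronic energy, the D3(BJ) dispersion term lowers the barrier, counted from the separated molecules, by 12.2 kcal/mol. For the second functional, going from B3LYP-D3(BJ)/def2-SVP to M06-2X/def2-TZVP//B3LYP-D3(BJ)/def2-SVP, in electronic energy in the gas phase, raises the barrier, counted from the separated molecules, by 6.2 kcal/mol. For the third, going from B3LYP-D3(BJ)/def2-SVP to PBE0-D3(BJ)/def2-TZVP//B3LYP-D3(BJ)/def2-SVP, in electronic energy in the gas phase, raises the barrier, counted from the separated molecules, by 2.8 kcal/mol.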